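`c1ccc([N+:3](=[CH2:5])[O-:2])cc1.N#CC[CH:4]=[CH2:6]`

I start with the bonds. C5-C4 forms. O2-C6 forms. Those are the two new bonds, and nothing is marked as breaking. C5-N3 drops to a single bond. C4-C6 drops to a single bond.

Now the molecules. One partner is `c1ccc([N+:3](=[CH2:5])[O-:2])cc1`. Its N3 carries a phenyl ring, a formal positive charge and a double bond to the methylene C5. O2 sits on N3 with the formal negative charge. The other partner is `N#CC[CH:4]=[CH2:6]`. It has a terminal alkene: C6 is the methylene end, and C4 bears the methylene group that leads to the cyano group.

I join the ends. C5 goes to the substituted carbon C4. O2 goes to the terminal carbon C6. The chain O2, N3, C5 and the pair C4, C6 are then linked at both ends, so a ring closes. The product is `N#CC[C@H:4]1[CH2:5][N:3](c2ccccc2)[O:2][CH2:6]1`, a five-membered ring with the oxygen next to the nitrogen. The phenyl group stays on N3. The cyanomethyl group stays on C4, which is now a stereocentre. The formal charges of the drawn reactant are gone in the drawn product. The saddle point located for this step has the exo shape.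

Now I need energies, and I fix the convention once: the level is B3LYP-D3(BJ)/def2-SVP in the gas phase and the energies are given in electronic energy, unless something else is named; a barrier is counted from the separated molecules. All other levels are single points on the structures optimised there.

How high is the barrier at the geometry's own level? For this exo approach the optimisation yields a barrier in electronic energy above the separated molecules at B3LYP-D3(BJ)/def2-SVP in the gas phase that comes to 3.7 kcal/mol. What is released on closing the ring? I note a reaction energy of -37.2 kcal/mol in electronic energy between the separate, relaxed molecules of the two sides at B3LYP-D3(BJ)/def2-SVP in the gas phase.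

Next question: what does the other basis set with the same functional name give? The single points yield a barrier in electronic energy above the separated molecules at B3LYP-D3(BJ)/6-31G(d)//B3LYP-D3(BJ)/def2-SVP in the gas phase that comes to 3.2 kcal/mol. As for the shift, set against B3LYP-D3(BJ)/def2-SVP, B3LYP-D3(BJ)/6-31G(d)//B3LYP-D3(BJ)/def2-SVP moves the barrier, counted from the separated molecules, by 0.5 kcal/mol, which counts as about the same, both in electronic energy in the gas phase. The ring closure here comes with a reaction energy of -38.6 kcal/mol in electronic energy between the separate, relaxed molecules of the two sides at B3LYP-D3(BJ)/6-31G(d)//B3LYP-D3(BJ)/def2-SVP in the gas phase.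

One level remains. What does it make of the same step? I take the reaction energy before the barrier, and it comes out as a reaction energy of -38.6 kcal/mol in electronic energy between the separate, relaxed molecules of the two sides at M06-2X/def2-TZVP//B3LYP-D3(BJ)/def2-SVP in the gas phase. For the barrier I find a barrier in electronic energy above the separated molecules at M06-2X/def2-TZVP//B3LYP-D3(BJ)/def2-SVP in the gas phase that comes to 9.7 kcal/mol. As for the shift, set against B3LYP-D3(BJ)/def2-SVP, M06-2X/def2-TZVP//B3LYP-D3(BJ)/def2-SVP raises the barrier, counted from the separated molecules, by 6.1 kcal/mol, both in electronic energy in the gas phase.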